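Look at the two molecules as drawn, and start with what sits on the reacting atoms. In `CC/[N:5]=[N+:9](/C)[O-:2]`, N5 carries an ethyl group and is double-bonded to N9. N9 carries a methyl group and the formal positive charge, and it is also bonded to O2, which carries the formal negative charge. In `CC(=O)[C:3]#[CH:8]`, C3 and C8 are joined by the triple bond; C3 carries an acetyl group, and C8 carries one hydrogen.

What can join to what? O2 and N5 are both bonded to N9, so you have a chain of three atoms with O2 and N5 at its ends, and each end can take one carbon of the triple bond. Two bonds form: N5-C3 and O2-C8. N5-N9 drops to a single bond, and C3-C8 drops to a double bond. The result is `CC[N:5]1[N:9](C)[O:2][CH:8]=[C:3]1C(C)=O`, with a five-membered ring as drawn. The ethyl group stays on N5, the methyl group on N9 and the acetyl group on C3. At the saddle point, the reacting atoms form a ring of five atoms.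

Now, what is still open? How high is the barrier of this step? How far does that number differ from level to level? And what reaction energy goes with it?

Where do the structures come from? The saddle point and the minima on both sides were optimised at B3LYP-D3(BJ)/def2-SVP, and every other level you meet here is a single point on those geometries. What follows is electronic energy at B3LYP-D3(BJ)/def2-SVP in the gas phase wherever nothing else is named, with each barrier counted from the separated molecules.

What does a change of level do to the barrier? Begin with the two levels that share a basis set. As computed, in electronic energy in the gas phase, the change from B3LYP-D3(BJ)/def2-SVP to M06-2X/def2-TZVP//B3LYP-D3(BJ)/def2-SVP raises the barrier, counted from the separated molecules, by 6.5 kcal/mol. Then take the second functional on that basis set. Here, in electronic energy in the gas phase, the change from B3LYP-D3(BJ)/def2-SVP to ωB97M-V/def2-TZVP//B3LYP-D3(BJ)/def2-SVP raises the barrier, counted from the separated molecules, by 6.0 kcal/mol. Two levels remain, and they share one functional, so take them one basis set after the other. For the first of them, in electronic energy in the gas phase, the change from B3LYP-D3(BJ)/def2-SVP to ωB97X-D/6-311+G(d,p)//B3LYP-D3(BJ)/def2-SVP raises the barrier, counted from the separated molecules, by 7.2 kcal/mol. For the second, in electronic energy in the gas phase, the change from B3LYP-D3(BJ)/def2-SVP to ωB97X-D/def2-SVP//B3LYP-D3(BJ)/def2-SVP raises the barrier, counted from the separated molecules, by 3.7 kcal/mol.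

So how high is the barrier itself? In the calculation, on the geometries optimised at B3LYP-D3(BJ)/def2-SVP, the saddle point's and those of the minima on both sides, the barrier in electronic energy above the separated molecules in the gas phase comes to 14.5 kcal/mol at B3LYP-D3(BJ)/def2-SVP, 21.0 kcal/mol at M06-2X/def2-TZVP, 20.5 kcal/mol at ωB97M-V/def2-TZVP, 21.8 kcal/mol at ωB97X-D/6-311+G(d,p) and 18.2 kcal/mol at ωB97X-D/def2-SVP.

Now the two ends of the step: what separates the two reactants from the ring product? The calculation gives a -41.5 kcal/mol reaction energy in electronic energy between the separate, relaxed molecules of the two sides at B3LYP-D3(BJ)/def2-SVP in the gas phase. Beside it stand a -38.8 kcal/mol reaction energy in electronic energy between the separate, relaxed molecules of the two sides at M06-2X/def2-TZVP//B3LYP-D3(BJ)/def2-SVP in the gas phase and a -40.2 kcal/mol reaction energy in electronic energy between the separate, relaxed molecules of the two sides at ωB97M-V/def2-TZVP//B3LYP-D3(BJ)/def2-SVP in the gas phase. The remaining two levels give a -38.3 kcal/mol reaction energy in electronic energy between the separate, relaxed molecules of the two sides at ωB97X-D/6-311+G(d,p)//B3LYP-D3(BJ)/def2-SVP in the gas phase and a -44.3 kcal/mol reaction energy in electronic energy between the separate, relaxed molecules of the two sides at ωB97X-D/def2-SVP//B3LYP-D3(BJ)/def2-SVP in the gas phase.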